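`CCC[C:6]#[N+:5][CH-:1]/[CH:7]=[CH:2]/C`

A propyl group sits on C6, and a methyl group and one hydrogen sit on C2, in the step `CCC[C:6]#[N+:5][CH-:1]/[CH:7]=[CH:2]/C>>CCC[C:6]1=[N:5][CH:1]=[CH:7][C@H:2]1C`. The step drawn here, read from left to right, is a 1,5-electrocyclisation of a C-vinyl nitrile ylide. In the reactant, C6 is triple-bonded to N5, which bears the formal positive charge. N5 is joined to C1, a carbon with one hydrogen and the formal negative charge; C1 is joined to C7, and C7 is double-bonded to C2. The new bond C6-C2 forms between the two ends of this chain of five atoms. C6-N5 becomes a double bond, C1-C7 rises to a double bond, and C7-C2 drops to a single bond. The product is an uncharged five-membered ring in which C6 bears the propyl group, N5 and C2, and C2 is a stereocentre bearing the methyl group, hydrogen, C6 and C7. The geometries come from B3LYP-D3(BJ)/def2-SVP; the barriers, electronic energies in the gas phase, count from the reactant at its lowest located minimum. The barrier of this step: 13.2 kcal/mol at M06-2X/def2-TZVP; 10.0 kcal/mol at ωB97M-V/def2-TZVP; the move, -3.2 kcal/mol. The median move among 145 steps of its class computed alike is -3.0 kcal/mol; eight of ten moves range from -3.4 kcal/mol to -2.6 kcal/mol: this step lies inside that span. In eight of ten or more of these steps the class's median, added to the barrier at M06-2X/def2-TZVP, gave the barrier at ωB97M-V/def2-TZVP to within 0.4 kcal/mol: on a next step of the class computed alike allow for that much. Left as they are, this step's two barriers are 3.2 kcal/mol apart; counting the median in, the sum is 10.2 kcal/mol, the distance 0.2 kcal/mol: within the allowance. This step belongs to the 145 steps counted.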